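I start from the drawing: `FC(F)(F)[C:3]([CH:7]=[CH2:4])=[CH2:1].c1ccc([N:5]=[O:6])cc1>>FC(F)(F)[C:3]1=[CH:7][CH2:4][O:6][N:5](c2ccccc2)[CH2:1]1`. C3 carries the trifluoromethyl group and stands between C1 and C7. C1 and C4 are the two methylene ends of the four-carbon chain. C7 carries one hydrogen and sits next to C4. N5 carries the phenyl group and is double-bonded to O6.

Now the bonds. Two bonds form: C1-N5 and C4-O6. So N5, O6, C4, C7, C3 and C1 close a ring of six atoms in the product. C1-C3 drops to a single bond. C7-C4 drops to a single bond. C3-C7 rises to a double bond. N5-O6 drops to a single bond. The phenyl group stays on N5, and the trifluoromethyl group stays on C3.

As drawn, from left to right, this step is a hetero-Diels-Alder reaction of a diene with a heterodienophile.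

I need the saddle point next. It was optimised at B3LYP-D3(BJ)/def2-SVP, and so were the minima on both sides. At the saddle point the reacting atoms form a ring of six atoms, and its shape is exo, with phenyl as the reference group. Every other level here is a single point on those geometries.

So what stays open? How far does the barrier differ from level to level? How high is it at each one? And what happens to the reaction energy?

Before any energy, I pin down the setting, unless another is named: electronic energy, B3LYP-D3(BJ)/def2-SVP, the gas phase, with a barrier measured from the separated molecules.

I take the shifts now. I begin with the level that keeps the basis set of the geometry's own level. Here, from B3LYP-D3(BJ)/def2-SVP to ωB97X-D/def2-SVP//B3LYP-D3(BJ)/def2-SVP the barrier, counted from the separated molecules, rises by 5.6 kcal/mol; both barriers are in electronic energy in the gas phase. Then I change the basis set as well, and from B3LYP-D3(BJ)/def2-SVP to ωB97X-D/6-311+G(d,p)//B3LYP-D3(BJ)/def2-SVP the barrier, counted from the separated molecules, rises by 7.8 kcal/mol; both barriers are in electronic energy in the gas phase.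

Now the barriers themselves, in the same order. The optimised saddle point has a barrier that comes to 8.8 kcal/mol in electronic energy above the separated molecules at B3LYP-D3(BJ)/def2-SVP in the gas phase. The single point with the same basis set brings a barrier that comes to 14.4 kcal/mol in electronic energy above the separated molecules at ωB97X-D/def2-SVP//B3LYP-D3(BJ)/def2-SVP in the gas phase. The remaining single point brings a barrier that comes to 16.6 kcal/mol in electronic energy above the separated molecules at ωB97X-D/6-311+G(d,p)//B3LYP-D3(BJ)/def2-SVP in the gas phase.

Now the two ends of the step, from the open chain and the phenyl compound to the ring. The optimised minima give a reaction energy that comes to -37.5 kcal/mol in electronic energy between the separate, relaxed molecules of the two sides at B3LYP-D3(BJ)/def2-SVP in the gas phase. The single point with the same basis set brings a reaction energy that comes to -43.1 kcal/mol in electronic energy between the separate, relaxed molecules of the two sides at ωB97X-D/def2-SVP//B3LYP-D3(BJ)/def2-SVP in the gas phase. The remaining single point brings a reaction energy that comes to -35.9 kcal/mol in electronic energy between the separate, relaxed molecules of the two sides at ωB97X-D/6-311+G(d,p)//B3LYP-D3(BJ)/def2-SVP in the gas phase.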